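The forecaster thought at once of a four-carbon stretch in one ring and a two-carbon alkyne. The step as drawn is `O=c1o[cH:9][c:4](-c2ccccc2)[cH:6][cH:7]1.Cl[C:1]#[CH:8]>>O=C1O[C@H:9]2[C:4](c3ccccc3)=[CH:6][C@@H:7]1[C:1](Cl)=[CH:8]2`. As drawn, from left to right, this step is a Diels-Alder reaction of a 2-pyrone with an alkyne. Partner A is `O=c1[cH:7][cH:6][c:4](-c2ccccc2)[cH:9]o1`, which bears C4, C6, C7 and C9, and partner B is `[CH:8]#[C:1]Cl`, which bears C1 and C8. In partner A the six-membered ring holds the ring oxygen and the carbonyl carbon beside the carbons C9, C4, C6 and C7; C9 bears a hydrogen and is bonded to the ring oxygen, C4 bears the phenyl group, and C7 is bonded to the carbonyl carbon. In partner B, C1 bears the chlorine and C8 bears a hydrogen. C7-C1 and C9-C8 form, the ring oxygen and the carbonyl carbon become a bridge between C9 and C7, C1-C8 drops from a triple to a double bond, C7-C6 and C4-C9 become single bonds, and C6-C4 gains double-bond character.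

The forecaster reasoned that partner A would have to give up the special stability of its ring at the transition state. It judged that the single chlorine of partner B should polarise the alkyne only weakly. The forecaster concluded that neither partner would be strongly activated, and that the barrier should be typical of an unassisted step of this kind. The forecaster expected C9-C8 to be the shorter of the two forming bonds. It reasoned that the bare alkyne end at C8 and the lone hydrogen on C9 would make that bond cheap to form. The forecaster argued that the chlorine on C1 would hinder approach and would leave C1 the more electron-poor alkyne carbon. It thought that C7 beside the carbonyl would itself be electron-poor (probably a mistake, as C7 is the more electron-rich end of the pyrone's diene), and that C7-C1 should stay the longer bond. A weak polarisation should keep the gap between the two bonds moderate. The forecaster concluded that the transition state would be central, with both bonds still long and the ring only partly distorted toward the product.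

The geometry of the saddle point comes first. The optimised structure has C9-C8 at 2.16 Å at the transition state and C9-C8 at 1.52 Å at the product end of the path. The blind forecast of 2.20 Å for C9-C8 at the transition state is 0.04 Å longer than the calculated value and counts as a hit. For the other forming bond the same structure has C7-C1 at 2.38 Å and C7-C1 at 1.52 Å at the product end of the path. The blind forecast of 2.35 Å for C7-C1 at the transition state is 0.03 Å shorter than the calculated value and counts as a hit.

Energies come next. Energies are given in electronic energy at ωB97M-V/def2-TZVP//B3LYP-D3(BJ)/def2-SVP in the gas phase, unless something else is named, and a barrier is counted from the separated molecules. A first estimate comes as a barrier of 18.1 kcal/mol in electronic energy above the separated molecules at B3LYP-D3(BJ)/def2-SVP in the gas phase. The 16.7 kcal/mol of electronic energy to distort partner A, the 15.0 kcal/mol of electronic energy to distort partner B and the electronic interaction energy of -13.6 kcal/mol between them add up to the barrier of 18.1 kcal/mol in electronic energy above the separated molecules at B3LYP-D3(BJ)/def2-SVP in the gas phase. The electronic distortion energy of partner B at B3LYP-D3(BJ)/def2-SVP in the gas phase, 15.0 kcal/mol, is smaller than that of partner A, 16.7 kcal/mol. The reference figure is a barrier of 22.4 kcal/mol in electronic energy above the separated molecules at ωB97M-V/def2-TZVP//B3LYP-D3(BJ)/def2-SVP in the gas phase. The blind forecast of 27.0 kcal/mol for the barrier in electronic energy above the separated molecules at ωB97M-V/def2-TZVP//B3LYP-D3(BJ)/def2-SVP in the gas phase lies 4.6 kcal/mol over the calculated value. Over the whole step the calculation arrives at a reaction energy in electronic energy between the separate, relaxed molecules of the two sides at ωB97M-V/def2-TZVP//B3LYP-D3(BJ)/def2-SVP in the gas phase that comes to -47.5 kcal/mol.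

What remains is the look of the transition state. The charges are IAO charges and the bond orders are of Wiberg's kind, in the IAO basis, at B3LYP-D3(BJ)/def2-SVP. Across the forming bonds the calculation has a bond order of 0.25 for C7-C1 at the transition state and a bond order of 0.36 for C9-C8. The ring of partner A shows a bond order of 1.37 for C6-C4, a bond order of 1.46 for C7-C6 and a bond order of 1.32 for C4-C9. Partner B shows a bond order of 2.43 for C1-C8. C7-C1 has covered 26% of the way to its product bond order, and C9-C8 has covered 36% of the way to its product bond order. The two forming bonds have made 31% of their change in bond order on average, with a synchronicity of 0.83 at the transition state. Along the path the bonds change in one stage. The blind forecast that the transition state would be central does not hold: this is an early transition state.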